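The reactant `COC(=O)c1ccccc1[C:10]1=[CH:7][C:1](=[O:9])[C:4](=[O:8])[O:3]1` holds a five-membered ring with one ring oxygen and two carbonyl groups side by side. C4 carries O8 and stands between the ring oxygen O3 and C1, which carries O9. C7 links C1 to C10, and C7-C10 is drawn as a double bond. C10 bears O3 and a benzene ring with a methyl ester group at the neighbouring ring position. The reaction as drawn is `COC(=O)c1ccccc1[C:10]1=[CH:7][C:1](=[O:9])[C:4](=[O:8])[O:3]1>>COC(=O)c1ccccc1[C:10]([CH:7]=[C:1]=[O:9])=[O:3].[C-:4]#[O+:8]`. As drawn, from left to right, this step is a loss of carbon monoxide from a furan-2,3-dione to an alpha-oxoketene. Two bonds break as drawn, O3-C4 and C4-C1. C4 leaves with O8 as carbon monoxide, C10 keeps O3 as its ketone oxygen, and C1 keeps O9 as the oxygen of the ketene. Charges are IAO charges and bond orders are Wiberg bond orders in the IAO basis.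

From the structures one would expect one stage through a single transition state. The forecaster reasoned that O3-C4 should stretch first, with O3 taking the bonding pair and the negative charge spreading over C7 and O9. C4 would gain cationic character supported by O8. Breaking C4-C1 first would leave C1 carbanionic with less support, so that bond should follow. The transition state was expected to come with the carbon-oxygen bond largely broken and the carbon-carbon bond partly stretched, and that point should lie central along the path. The forecaster judged carbon monoxide a very good leaving fragment, so the barrier should be moderate.

For the path itself, what follows is electronic energy at B3LYP-D3(BJ)/def2-SVP in the gas phase wherever nothing else is named, with each barrier counted from the minimum at the reactant end of the path. Where does the transition state lie? The transition state lies at 48% of the stretch of the path in which the bonds change. For C4 and its two ring neighbours O3 and C1, at 48% of the stretch of the path in which the bonds change the electronic energy at B3LYP-D3(BJ)/def2-SVP in the gas phase is 27.9 kcal/mol above the minimum at the reactant end of the path, with O3-C4 at 2.06 Å (bond order 0.25), C4-C1 at 2.07 Å (0.37). The blind forecast that the transition state would be central does not hold: the two breaking bonds have made 66% of their change in bond order at the transition state, on average: by that measure (under 40% early, over 60% late) it is late; where it lies on the way, in per cent of the stretch, is another measure.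

Do O3-C4 and C4-C1 change together or one after the other? The blind forecast that O3-C4 would change before C4-C1 along the path holds: along the path O3-C4 changes before C4-C1. O3-C4 is half changed at 26% of the stretch of the path in which the bonds change, while C4-C1 is half changed at 42% of that stretch. On the shape of the whole path, the blind forecast that the path would run in one stage holds: along the path the bonds change in one stage.

How high is the barrier? The calculation gives a barrier of 27.6 kcal/mol in electronic energy above the minimum at the reactant end of the path at ωB97M-V/def2-TZVP//B3LYP-D3(BJ)/def2-SVP in the gas phase. Beside it stands a barrier of 27.9 kcal/mol in electronic energy above the minimum at the reactant end of the path at B3LYP-D3(BJ)/def2-SVP in the gas phase. The blind forecast of 31.0 kcal/mol for the barrier in electronic energy above the minimum at the reactant end of the path at B3LYP-D3(BJ)/def2-SVP in the gas phase was 3.1 kcal/mol too high.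

Back to C4 and its bonds to O3 and C1. At 98% of the stretch of the path in which the bonds change the electronic energy at B3LYP-D3(BJ)/def2-SVP in the gas phase is 22.7 kcal/mol above the minimum at the reactant end of the path, with O3-C4 at 2.47 Å (bond order 0.07), C4-C1 at 2.71 Å (0.05). The point at 98% of that stretch is not the path's end: its energy stands 5.2 kcal/mol above the minimum at the product end of the path. The step carries a 17.5 kcal/mol reaction energy in electronic energy between the minima at the two ends of the path at B3LYP-D3(BJ)/def2-SVP in the gas phase.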